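I look at the groups. `C[C:3]#[N+:9][S-:5]` has a methyl group on C3, and C3 is triply bonded to N9. N9 carries the formal plus charge and is bonded to S5, which carries the formal minus charge. `CS(=O)(=O)/[N:1]=[CH:2]/C` has a methyl group and a hydrogen on C2. C2 is doubly bonded to N1, and N1 carries a methanesulfonyl group.

I write the step down: `C[C:3]#[N+:9][S-:5].CS(=O)(=O)/[N:1]=[CH:2]/C>>CS(=O)(=O)[N:1]1[S:5][N:9]=[C:3](C)[C@H:2]1C`

Now I read off the bonds. C3-C2 forms. S5-N1 forms. C2-N1 drops to a single bond. C3-N9 is drawn triple on the left and double on the right. The product is a five-membered ring, with sulfur bonded to two nitrogens. The methanesulfonyl group stays on one of those nitrogens.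

As drawn, from left to right, this step is a 1,3-dipolar cycloaddition of a nitrile sulfide to an imine.

This way round is one of two ways in which these two partners could add; calculation alone does not settle which way such partners take in an experiment.

I want a barrier for this step. The saddle point and the minima on both sides were optimised at B3LYP-D3(BJ)/def2-SVP. That is the geometry's own level. Every other level is a single point on those geometries. I have three questions. What does each change of level do to the barrier? How high is the barrier at each level? What is the reaction energy at each level?

Unless the sentence names something else, read every energy as electronic energy at B3LYP-D3(BJ)/def2-SVP in the gas phase and every barrier as measured from the separated molecules.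

I take the shifts ahead of the barriers themselves. I start by keeping the functional of the geometry's own level and changing its basis set. In electronic energy in the gas phase, the change from B3LYP-D3(BJ)/def2-SVP to B3LYP-D3(BJ)/6-31G(d)//B3LYP-D3(BJ)/def2-SVP raises the barrier, counted from the separated molecules, by 2.6 kcal/mol. I change the basis set once more. In electronic energy in the gas phase, the change from B3LYP-D3(BJ)/def2-SVP to B3LYP-D3(BJ)/def2-TZVP//B3LYP-D3(BJ)/def2-SVP raises the barrier, counted from the separated molecules, by 4.4 kcal/mol.

Now I change the functional and keep that last basis set. In electronic energy in the gas phase, the change from B3LYP-D3(BJ)/def2-SVP to PBE0-D3(BJ)/def2-TZVP//B3LYP-D3(BJ)/def2-SVP raises the barrier, counted from the separated molecules, by 3.0 kcal/mol.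

A third functional remains, and I take its two basis sets in turn. In electronic energy in the gas phase, the change from B3LYP-D3(BJ)/def2-SVP to ωB97X-D/def2-SVP//B3LYP-D3(BJ)/def2-SVP raises the barrier, counted from the separated molecules, by 5.3 kcal/mol. Then I go to its second basis set. In electronic energy in the gas phase, the change from B3LYP-D3(BJ)/def2-SVP to ωB97X-D/def2-TZVP//B3LYP-D3(BJ)/def2-SVP raises the barrier, counted from the separated molecules, by 9.5 kcal/mol.

Now the barriers themselves, with the levels in the same order. Keeping the structures of the saddle point and of the minima on both sides as B3LYP-D3(BJ)/def2-SVP gave them, the barrier in electronic energy above the separated molecules in the gas phase is 6.1 kcal/mol at B3LYP-D3(BJ)/def2-SVP, 8.7 kcal/mol at B3LYP-D3(BJ)/6-31G(d), 10.5 kcal/mol at B3LYP-D3(BJ)/def2-TZVP, 9.1 kcal/mol at PBE0-D3(BJ)/def2-TZVP, 11.4 kcal/mol at ωB97X-D/def2-SVP and 15.6 kcal/mol at ωB97X-D/def2-TZVP.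

That leaves the two ends of the step, and I keep the same order of levels. I start with a reaction energy that comes to -29.2 kcal/mol between the separate, relaxed molecules of the two sides, in electronic energy at B3LYP-D3(BJ)/def2-SVP in the gas phase. Next in line stands a reaction energy that comes to -26.5 kcal/mol between the separate, relaxed molecules of the two sides, in electronic energy at B3LYP-D3(BJ)/6-31G(d)//B3LYP-D3(BJ)/def2-SVP in the gas phase. After it comes a reaction energy that comes to -25.5 kcal/mol between the separate, relaxed molecules of the two sides, in electronic energy at B3LYP-D3(BJ)/def2-TZVP//B3LYP-D3(BJ)/def2-SVP in the gas phase. The second functional brings a reaction energy that comes to -34.5 kcal/mol between the separate, relaxed molecules of the two sides, in electronic energy at PBE0-D3(BJ)/def2-TZVP//B3LYP-D3(BJ)/def2-SVP in the gas phase. The third functional brings a reaction energy that comes to -32.8 kcal/mol between the separate, relaxed molecules of the two sides, in electronic energy at ωB97X-D/def2-SVP//B3LYP-D3(BJ)/def2-SVP in the gas phase. Its other basis set brings a reaction energy that comes to -29.8 kcal/mol between the separate, relaxed molecules of the two sides, in electronic energy at ωB97X-D/def2-TZVP//B3LYP-D3(BJ)/def2-SVP in the gas phase.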